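`C/[N:1]=[C:8](\CC#N)[O:6][c:5]1ccccc1>>C[N:1]([C:8](CC#N)=[O:6])[c:5]1ccccc1`

`CCC/[C:8](=[N:1]\C)[O:6][c:5]1ccccc1>>CCC[C:8]([N:1](C)[c:5]1ccccc1)=[O:6]`

Each of the two reactions drawn here, read from left to right, is a Chapman rearrangement.

The single change between the two structures is the group on C8: the cyanomethyl member bears there a methylene carbon capped by a cyano group, the propyl member an unbranched chain of three carbons. Everything else is common to the two. Each reactant is an imidate: C8 is double-bonded to N1, which carries a methyl group, and single-bonded to O6, which links it to C5 of a phenyl ring. In both members the new bond C5-N1 forms and C5-O6 breaks, and the phenyl ring passes from oxygen to nitrogen. O6-C8 rises to a double bond, and C8-N1 drops to a single bond. The varied group stands on C8, an atom that neither gains nor loses a neighbour as drawn, yet is bonded directly to N1 and O6, the two atoms between which C5 changes partners. In the cyanomethyl member the cyano group lies further off, beyond the methylene carbon. Each product is a tertiary amide, with C8 as its carbonyl carbon and N1 carrying the methyl group and the phenyl ring: the cyanomethyl member gives the cyanoacetamide, the propyl member the butanamide.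

The geometries come from B3LYP-D3(BJ)/def2-SVP for both levels; the two barriers have the same kind of zero: the reactant at its lowest located minimum; gaps of 1.0 kcal/mol or less are left uncalled; the kind of energy and the medium stay the same throughout: electronic energy, in the gas phase.

The cyanomethyl member comes to a barrier of 47.0 kcal/mol at M06-2X/def2-TZVP, the propyl member to one of 44.2 kcal/mol; the gap is 2.8 kcal/mol, and the lower barrier is the propyl member's.

At ωB97M-V/def2-TZVP, the cyanomethyl member has a barrier of 43.9 kcal/mol and the propyl member one of 41.1 kcal/mol: the two lie 2.8 kcal/mol apart, and the propyl member has the lower barrier.

Set against M06-2X/def2-TZVP, ωB97M-V/def2-TZVP moves the cyanomethyl member's barrier by -3.1 kcal/mol and the propyl member's by -3.1 kcal/mol; the gap, the propyl member's barrier less the cyanomethyl member's, stays at -2.8 kcal/mol: unchanged to the tenth.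

Taking the counted pairs of the class together, 178 pairs of 132 reactions, the sizes of the moves have these medians: 3.0 kcal/mol for a barrier, 0.3 kcal/mol for a gap; for eight of ten gaps the move is 0.5 kcal/mol or less; among the 97 pairs with a called gap at M06-2X/def2-TZVP the order is the same at ωB97M-V/def2-TZVP for 88, the other way round for none and too close to call for 9; the count takes in this pair too.

When a further pair of the class is taken up, take the gap at M06-2X/def2-TZVP as the estimate of the gap at ωB97M-V/def2-TZVP, usually to within 0.5 kcal/mol; the barriers themselves move at least twice as far: 3.0 kcal/mol in the median against 0.3 kcal/mol; what is counted is what the change of level does to a pair's gap, not the error of either level.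

This pair's gap moves by 0.0 kcal/mol, within the allowance of 0.5 kcal/mol; the pair's order holds: the propyl member has the lower barrier at M06-2X/def2-TZVP and at ωB97M-V/def2-TZVP.

How often such an estimate holds was counted on some computed cases of the class; for further cases it may hold less often.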